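What happens to the atoms of the two molecules in `C[C:8]#[N+:3][CH2-:9].CC(=O)[C:5]#[CH:1]>>CC(=O)[C:5]1=[CH:1][CH2:9][N:3]=[C:8]1C`? As drawn, a methyl group sits on C8 of the ylide `C[C:8]#[N+:3][CH2-:9]`, C9 is a methylene end with a formal negative charge, and N3, between them, carries a formal positive charge. In the alkyne `CC(=O)[C:5]#[CH:1]`, an acetyl group sits on C5 and one hydrogen on C1. As drawn, from left to right, this step is a 1,3-dipolar cycloaddition of a nitrile ylide to an alkyne. Two bonds form: C8-C5 joins the methyl-bearing carbon of the ylide to the acetyl-bearing carbon of the alkyne, and C9-C1 joins the methylene end to the hydrogen-bearing carbon of the alkyne. No bond breaks. C5-C1 is drawn as a triple bond in the alkyne and as a double bond in the product. The triple bond at N3 is drawn as a double bond in the product. The product `CC(=O)[C:5]1=[CH:1][CH2:9][N:3]=[C:8]1C` has a five-membered ring of four carbons and one nitrogen. N3 and C9 carry no formal charge there.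

Electronic energies in the gas phase are used throughout; the two levels differ in how the energy is computed, not in the structures: the geometries are those of B3LYP-D3(BJ)/def2-SVP; reaction energies are differences between the separate, relaxed molecules of the two sides. This step's reaction energy reads -91.8 kcal/mol at B3LYP/def2-SVP and -98.5 kcal/mol at B3LYP-D3(BJ)/def2-SVP; the shift is -6.7 kcal/mol. Among the 296 steps counted for this class, shifts run from -9.4 kcal/mol to -5.8 kcal/mol in eight cases of ten, with a median of -7.3 kcal/mol; among those counted, this step lies inside that span. For a further step in this class, the estimate of the reaction energy at B3LYP-D3(BJ)/def2-SVP is the value at B3LYP/def2-SVP less 7.3 kcal/mol, with a margin of 2.1 kcal/mol, that span's farthest reach from its median; what the margin covers is the shift's spread among the counted steps, not the error of either level. Worked on this step, -91.8 kcal/mol less 7.3 kcal/mol makes -99.1 kcal/mol; the calculation at B3LYP-D3(BJ)/def2-SVP has -98.5 kcal/mol; the two values lie 0.6 kcal/mol apart, inside the margin.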